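A: The forecaster had the structures in front of it and the bonds that change, with the level and the medium named. It had no number of the calculation: no energy, no length, no bond order.

B: Then show me what it had.

A: The step as drawn is `C[S@:4](=[O:8])[CH2:1][CH2:5]c1ccccn1>>C[S:4][OH:8].c1ccc([CH:5]=[CH2:1])nc1`.

B: What kind of step is that?

A: As drawn, from left to right, this step is a sulfoxide syn elimination.

B: Read the atoms off for me.

A: S4 carries O8 and a methyl group, and it is bonded to C1. C1 is bonded to C5, and C5 carries H5 and the pyridine ring. On the right side O8 is bonded to S4 and the former H5, and a double bond joins C5 and C1 with the ring still on C5. H5-C5 and C1-S4 break, H5-O8 forms, S4-O8 drops to a single bond, and C5-C1 rises to a double bond.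

B: Where did the forecaster begin from that?

A: It reasoned that O8 would reach over to H5 in one motion. It reasoned that the proton transfer and the bond cleavage would be coupled.

B: And the barrier?

A: The forecaster reasoned that the pyridine ring on C5 should make H5 more acidic. It expected the growing double bond between C5 and C1 to conjugate with the ring at the transition state. The forecaster judged that H5 would therefore cross more easily than in a purely alkyl case. It concluded that the barrier would come in below that of an unactivated alkyl case.

B: What would it say about the geometry?

A: It expected C1-S4 to stretch clearly because sulfur would leave as the hydrogen arrived. The forecaster expected H5-O8 to be clearly bonding and still beyond a normal hydroxyl bond.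

B: And the look of the transition state?

A: The forecaster reasoned that both coordinates would be partly advanced and that neither would dominate. It concluded that the transition state would be central.

B: Now the calculation. Take C1-S4.

A: The optimised structures set C1-S4 measuring 1.86 Å at the reactant end of the path beside C1-S4 measuring 2.26 Å at the transition state. The forecast of 2.30 Å for C1-S4 was 0.04 Å too long, which counts as a hit.

B: The hydrogen next. What happens on the carbon side?

A: Here the calculation has H5-C5 measuring 1.10 Å at the reactant end of the path and H5-C5 measuring 1.38 Å at the transition state.

B: On the oxygen side?

A: The path ends with H5-O8 measuring 0.97 Å at the product end of the path and passes through H5-O8 measuring 1.24 Å at the transition state. The forecast of 1.35 Å for H5-O8 was 0.11 Å too long.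

B: How do the atoms line up across the carbon-carbon bond?

A: Around C5-C1 the optimised saddle point has an angle H5-C5-C1-S4 of -3° at the transition state.

B: Now the bond orders. How far has each bond come?

A: The charges are IAO charges and the bond orders are of Wiberg's kind, in the IAO basis, at B3LYP-D3(BJ)/def2-SVP. The saddle point carries H5-O8 with a bond order of 0.45 at the transition state, H5-C5 with a bond order of 0.42 and C1-S4 with a bond order of 0.52. The drawn double bond appears as C5-C1 with a bond order of 1.30.

B: Put the two breaking bonds side by side.

A: The bond order of H5-C5 at the transition state, 0.42, is smaller than that of C1-S4, 0.52.

B: And in terms of progress?

A: On the oxygen side, H5-O8 has covered 53% of the way to its product bond order at the transition state. On the carbon side, H5-C5 has covered 57% of the way to its product bond order. For the sulfur end, C1-S4 has covered 40% of the way to its product bond order. H5-C5 and H5-O8 are about equally far along at the transition state, and along the path H5-C5 and H5-O8 change together. At the transition state, C1-S4 is less advanced than H5-C5. On average the three forming and breaking bonds stand at 50% of their change in bond order at the transition state, with a synchronicity of 0.90 at the transition state. The path has a single stage. The blind forecast that the transition state would be central holds: the transition state is central.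

B: Where does the charge go?

A: Sulfur shows 1.03 e on S4 at the reactant end of the path and then 0.71 e on S4 at the transition state. Oxygen shows -0.89 e on O8 at the reactant end of the path and then -0.69 e on O8 at the transition state. The migrating hydrogen shows 0.15 e on H5 at the reactant end of the path and then 0.25 e on H5 at the transition state. At the carbon that loses sulfur the pair is -0.37 e on C1 at the reactant end of the path and -0.26 e on C1 at the transition state.

B: That leaves the energy. How high is the step?

A: Energies are given in electronic energy at ωB97X-D/def2-TZVP//B3LYP-D3(BJ)/def2-SVP in the gas phase, unless something else is named, and a barrier is counted from the minimum at the reactant end of the path. The overall step comes with a reaction energy of 14.9 kcal/mol in electronic energy between the minima at the two ends of the path at ωB97X-D/def2-TZVP//B3LYP-D3(BJ)/def2-SVP in the gas phase.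

B: And the barrier itself, across the levels?

A: Keeping the structures of the saddle point and of the minima on both sides as B3LYP-D3(BJ)/def2-SVP gave them, the barrier in electronic energy above the minimum at the reactant end of the path in the gas phase is 21.6 kcal/mol at B3LYP-D3(BJ)/def2-SVP, 24.9 kcal/mol at B3LYP/6-31G(d), 22.4 kcal/mol at PBE0-D3(BJ)/def2-SVP, 32.4 kcal/mol at ωB97M-V/def2-TZVP and 32.5 kcal/mol at ωB97X-D/def2-TZVP. The blind forecast of 28.0 kcal/mol for the barrier in electronic energy above the minimum at the reactant end of the path at ωB97X-D/def2-TZVP//B3LYP-D3(BJ)/def2-SVP in the gas phase was 4.5 kcal/mol too low.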